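Let us put the step on the board and read the structures: `Oc1cc(ccc1NCc1ccc(CNc2ccc([c:3]c2OC[CH:5]=[CH2:6])C(=O)O)cc1)C(O)=O>>N(c1c2[c:3]([CH2:6][CH:5]CO2)c(cc1)C(O)=O)Cc1ccc(cc1)CNc1ccc(C(O)=O)cc1O`. C3 is the radical centre of the reactant. Its two ring neighbours bear the carboxylic acid group and the allyloxy oxygen. A methylene group joins that oxygen to C5, and C5 is double-bonded to the terminal carbon C6. One bond forms, C6-C3, and C6-C5 becomes single. C5 carries the radical in the product.

As drawn, the step is an attack of an aryl radical on an allyl group that closes a six-membered ring.

What should the structures tell us before any numbers? From them one would expect a very reactive aryl sigma radical. The forecaster reasoned that a weak alkene pi bond gives way to a strong sigma bond, so the transition state should be early. A long forming bond should go with that, slightly tightened by the demands of the new ring. The forecaster thought that the short tether would force some distortion of the allyl chain, and that this penalty would put the barrier above that of a simple intermolecular addition.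

Now let us look at the geometry. The double bond of the allyl group gives us a C6-C5 distance of 1.32 Å at the reactant end. The saddle point of the computation returns C6-C3 at 2.37 Å at the saddle point, beside C6-C5 of length 1.34 Å at the saddle point. The guess of 2.30 Å for C6-C3 is 0.07 Å shorter than the calculated value. The optimised product has C6-C3 measuring 1.51 Å at the path's end, beside C6-C5 at 1.49 Å in the path's last minimum.

How high is the barrier? The zero is the path's first minimum, in gas-phase electronic energy. The origin of both geometries and energies is OrbMol v2, which is a neural network potential. The climb comes out as a barrier of 3.7 kcal/mol. The blind forecast of 8.5 kcal/mol for the barrier lies 4.8 kcal/mol over the calculated value. And where does the step end? We close the board with a reaction energy that comes to -37.5 kcal/mol between the path's two minima. One starting conformer stands behind the barrier. The potential was trained to match ωB97M-V/def2-TZVPD.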